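Which bonds have to be made and broken between the labelled atoms in `O=c1o[cH:1][cH:3][cH:4][c:6]1Cl.CS[C:7]#[C:2]C>>CS[C:7]1=[C:2](C)[C@H:1]2OC(=O)[C@:6]1(Cl)[CH:4]=[CH:3]2`, and how high is the barrier of this step? The step drawn here, read from left to right, is a Diels-Alder reaction of a 2-pyrone with an alkyne. Two bonds have to be made, C6-C7 and C1-C2, and no bond has to be broken; four further bonds change their order. The pyrone is a six-membered ring of five carbons and one oxygen. Read round the ring from that oxygen, the atoms are C1, C3, C4, C6 and the carbonyl carbon, which closes the ring. C1, C3 and C4 bear one hydrogen each, and C6 bears the chlorine. C1 is bonded to the ring oxygen, and C6 is bonded to the carbonyl carbon. The reacting ends of the pyrone are therefore C1 and C6, at the two ends of the run of four ring carbons. The alkyne holds the triple bond C7-C2. C7 bears a methylthio group through its sulfur, and C2 bears a methyl group. The sulfur end of the alkyne, C7, bonds to the chlorine-bearing C6, and the methyl-bearing C2 bonds to C1. In the same step C7-C2 drops to a double bond. C6-C4 and C3-C1 each drop to a single bond, and C4-C3 rises to a double bond. The product is bicyclic, with a new six-membered carbon ring of C1, C2, C7, C6, C4 and C3. C1 and C6 are its bridgeheads: C1 keeps its hydrogen and the ring oxygen, and C6 keeps its chlorine and the carbonyl carbon. Three two-atom bridges link them: C2 and C7, C3 and C4, and the ring oxygen with the carbonyl carbon. Both barriers count from the separated molecules, at B3LYP-D3(BJ)/def2-SVP in the gas phase, with geometries and harmonic frequencies of that level; in this class two molecules meet at the saddle point. Added here is the change in zero-point energy, the energy that a molecule's vibrations keep even at absolute zero. This reaction's barrier: 14.8 kcal/mol in electronic energy, 15.7 kcal/mol with zero-point energy; the correction is +0.9 kcal/mol. Four in five of 157 counted reactions of the class show a correction from +0.5 kcal/mol to +1.0 kcal/mol, median +0.7 kcal/mol. Among these reactions a correction of +0.7 kcal/mol brought the electronic barrier to the one with zero-point energy, within a margin of 0.3 kcal/mol, in at least four cases in five. Here: 15.5 kcal/mol by the sum, 15.7 kcal/mol by the calculation: 0.2 kcal/mol apart, inside the margin.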